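`CC(C)O[C:7](=[CH2:6])[CH2:3][S@@:2](C)=[O:4]>>CC(C)O[C:7]([CH2:6][O:4][S:2]C)=[CH2:3]`

`C[S@:2]([CH2:3][C:7](C=O)=[CH2:6])=[O:4]>>C[S:2][O:4][CH2:6][C:7](C=O)=[CH2:3]`

Read from left to right, both reactions drawn here are of one class: each is a [2,3]-sigmatropic rearrangement of an allylic sulfoxide or selenoxide (the Mislow-Evans type).

One group separates the two structures: the substituent on C7 is an isopropoxy group in the isopropoxy member and a formyl group in the formyl member. Each reactant is an allylic sulfoxide. Its sulfur, S2, carries a methyl group, the oxygen O4 through a double bond, and the methylene carbon C3. C3 is bonded to C7, and C7 is joined by a double bond to the terminal methylene carbon C6. In both reactions, C6-O4 forms and C3-S2 breaks. C7-C3 rises to a double bond, C6-C7 drops to a single bond, and S2-O4 drops to a single bond. The varied group stands on C7, an atom that neither gains nor loses a neighbour, and C7 is next to C3 and C6, the carbons where a bond breaks and where one forms. The isopropoxy group is attached to C7 through its oxygen, the formyl group through its carbon. In each product, C6 is bonded to O4, O4 to S2, and S2 to its methyl group, while C3 is a terminal methylene carbon double-bonded to C7, which still bears the group of its member.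

Both members' barriers are counted from the reactant at its lowest located minimum; every barrier below is an electronic energy at B3LYP-D3(BJ)/def2-SVP; the energies in both media rest on the geometries optimised in the gas phase; which barrier is the lower is said only for gaps over 1.0 kcal/mol.

In the gas phase, the isopropoxy member has a barrier of 17.4 kcal/mol and the formyl member one of 13.2 kcal/mol; the gap is 4.2 kcal/mol, and the lower barrier is the formyl member's.

The barriers in a conductor-like polarizable continuum model of toluene are 19.0 kcal/mol for the isopropoxy member and 14.2 kcal/mol for the formyl member; the formyl member's is the lower by 4.8 kcal/mol.

From the gas phase to the conductor-like model of toluene the isopropoxy member's barrier moves by +1.6 kcal/mol and the formyl member's by +1.0 kcal/mol; the gap, the formyl member's barrier less the isopropoxy member's, goes from -4.2 kcal/mol to -4.8 kcal/mol: a move of 0.6 kcal/mol.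

Among 156 counted pairs that 125 reactions of the class form, by size, the median move is 1.5 kcal/mol for a barrier and 0.2 kcal/mol for a gap, and eight gaps of ten move by 0.6 kcal/mol or less; among the 86 pairs with a called gap in the gas phase the order is the same in the conductor-like model of toluene for 77, the other way round for none and too close to call for 9; the count holds this pair too.

Where a further pair of the class comes in, take the gap in the gas phase as the estimate of the gap in the conductor-like model of toluene, usually to within 0.6 kcal/mol; the barriers themselves move at least twice as far: 1.5 kcal/mol in the median against 0.2 kcal/mol; what is counted is how the change of medium carries through a pair, not the error of the continuum model.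

For this pair the gap's move is 0.6 kcal/mol: within the 0.6 kcal/mol of eight in ten; the formyl member has the lower barrier in the gas phase and in the conductor-like model of toluene alike: the order holds.

How often such an estimate holds was counted on some computed cases of the class; for further cases it may hold less often.

Oxidised sulfur needs a larger basis than def2-SVP. Outside that comparison, on the same geometries, the more reliable ωB97M-V/def2-TZVP gives gas-phase barriers of 33.0 kcal/mol for the isopropoxy member and 24.2 kcal/mol for the formyl member.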